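Here is the step on our board: `CS(=O)(=O)[C:4]([CH:7]=[CH2:8])=[CH2:9].CCOC[CH:1]=[O:2]>>CCOC[C@H:1]1[CH2:9][C:4](S(C)(=O)=O)=[CH:7][CH2:8][O:2]1`. Two bonds have to be made, C9-C1 and C8-O2. Nothing breaks outright; the rest is a reshuffling of double bonds.

Let us walk along the drawing. C9 is the methylene end attached to C4, and C4 carries the methylsulfonyl group. C8 is the other methylene end, attached to C7. On the second molecule, C1 is the aldehyde carbon, carrying the ethoxymethyl chain, and O2 is its oxygen. So C9 goes to the carbon and C8 goes to the oxygen of one and the same carbonyl group.

Now the double bonds. C9-C4 drops to a single bond, C7-C8 drops to a single bond, and C1-O2 drops to a single bond. C4-C7 rises to a double bond. Counting round the product, O2, C1, C9, C4, C7 and C8 make a ring of six atoms, and the methylsulfonyl group stays on C4.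

The step drawn here, read from left to right, is a hetero-Diels-Alder reaction of a diene with a heterodienophile. The saddle point is exo, and its reacting atoms form a ring of six atoms.

Three things are open for us. How high is this saddle point? How much does that figure move when we keep the geometries and change the level? And where does the step end?

For the first question, unless something else is named, barriers are counted from the separated molecules and given in electronic energy, in the gas phase, at ωB97M-V/def2-TZVP//B3LYP-D3(BJ)/def2-SVP. The calculation gives the step a 25.0 kcal/mol barrier at ωB97M-V/def2-TZVP//B3LYP-D3(BJ)/def2-SVP in the gas phase, in electronic energy, above the separated molecules.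

Now the second question, and we leave every structure where it is. Let us write the column on the board. With the saddle point and the minima on both sides kept as optimised at B3LYP-D3(BJ)/def2-SVP, the barrier in electronic energy above the separated molecules in the gas phase comes to 17.1 kcal/mol at B3LYP-D3(BJ)/def2-SVP, 20.3 kcal/mol at M06-2X/6-31G(d), 24.9 kcal/mol at M06-2X/def2-TZVP, 19.9 kcal/mol at PBE0-D3(BJ)/def2-TZVP and 25.0 kcal/mol at ωB97M-V/def2-TZVP.

We take the entries one at a time, each against the level that made the geometries. Start at the top of the column: from B3LYP-D3(BJ)/def2-SVP to M06-2X/6-31G(d)//B3LYP-D3(BJ)/def2-SVP the barrier, counted from the separated molecules, rises by 3.2 kcal/mol; both barriers are in electronic energy in the gas phase. Next on the board, from B3LYP-D3(BJ)/def2-SVP to M06-2X/def2-TZVP//B3LYP-D3(BJ)/def2-SVP the barrier, counted from the separated molecules, rises by 7.8 kcal/mol; both barriers are in electronic energy in the gas phase. Then comes the third pairing: from B3LYP-D3(BJ)/def2-SVP to PBE0-D3(BJ)/def2-TZVP//B3LYP-D3(BJ)/def2-SVP the barrier, counted from the separated molecules, rises by 2.8 kcal/mol; both barriers are in electronic energy in the gas phase.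

That leaves the third question, the other end of the path. The step shows a -22.9 kcal/mol reaction energy at B3LYP-D3(BJ)/def2-SVP in the gas phase, in electronic energy, between the minima at the two ends of the path. The step reaches a -27.5 kcal/mol reaction energy at ωB97M-V/def2-TZVP//B3LYP-D3(BJ)/def2-SVP in the gas phase, in electronic energy, between the minima at the two ends of the path.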